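I start with the groups on the reacting atoms, as drawn. The first partner is `N#C[C:8]#[N+:2][O-:9]`. C8 carries the cyano group and is triply bonded to N2. N2 bears the formal plus charge. O9 sits on N2 and bears the formal minus charge. The second partner is `CC(=O)/[CH:5]=[CH:6]/C(F)(F)F`. C5 carries the acetyl group. C6 carries the trifluoromethyl group. A double bond joins C5 and C6, and each of them keeps one hydrogen.

I see two ways to join these partners. C8 can bond to C5 while O9 bonds to C6. That is the acetyl-bearing carbon at carbon path, `N#C[C:8]#[N+:2][O-:9].CC(=O)/[CH:5]=[CH:6]/C(F)(F)F>>CC(=O)[C@@H:5]1[C:8](C#N)=[N:2][O:9][C@H:6]1C(F)(F)F`. Or C8 can bond to C6 while O9 bonds to C5. That is the acetyl-bearing carbon at oxygen path, `N#C[C:8]#[N+:2][O-:9].CC(=O)/[CH:5]=[CH:6]/C(F)(F)F>>CC(=O)[C@H:5]1[O:9][N:2]=[C:8](C#N)[C@@H:6]1C(F)(F)F`. Each path forms two new bonds. On each path C5-C6 drops to a single bond and C8-N2 drops to a double bond. In both drawn products C5, C6, C8, N2 and O9 make a ring of five atoms. The difference is plain in the drawing. The cyano-bearing C8 ends up beside C5 in one product and beside C6 in the other.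

Now the forecast from the structures alone. The forecaster reasoned that both partners would be electron-poor. The forecaster argued that the acetyl group would put the empty-orbital amplitude on C6 and that the trifluoromethyl group would thin the electrons there further. It reasoned that O9 would seek C6 and that C8 would seek the richer, softer C5. The forecaster argued that the bare oxygen beside C6 would keep the cyano group away from the trifluoromethyl group. It reasoned that the reverse orientation would press those two groups against each other. The forecaster expected that both effects would point to the acetyl-bearing carbon at carbon path and that this path would have the lower barrier. The forecaster judged that the electron-poor dipole would dilute the bias and that a clear gap would remain.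

The level is ωB97M-V/def2-TZVP//B3LYP-D3(BJ)/def2-SVP in the gas phase and the energies are given in electronic energy, unless something else is named; a barrier is counted from the separated molecules. The blind forecast that the acetyl-bearing carbon at carbon path would have the lower barrier does not hold: the barrier in electronic energy above the separated molecules at ωB97M-V/def2-TZVP//B3LYP-D3(BJ)/def2-SVP in the gas phase on the acetyl-bearing carbon at carbon path, 11.8 kcal/mol, is higher than that on the acetyl-bearing carbon at oxygen path, 10.6 kcal/mol. On the size of the gap, the blind forecast of 2.0 kcal/mol for the gap by which the acetyl-bearing carbon at carbon path would lie below the other, both barriers taken in electronic energy above the separated molecules at ωB97M-V/def2-TZVP//B3LYP-D3(BJ)/def2-SVP in the gas phase, came out 3.2 kcal/mol too large.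

I commit to the result and state it. In the calculation, the acetyl-bearing carbon at oxygen path is favoured over the acetyl-bearing carbon at carbon path, of the paths computed. The barrier in electronic energy above the separated molecules at ωB97M-V/def2-TZVP//B3LYP-D3(BJ)/def2-SVP in the gas phase of the acetyl-bearing carbon at carbon path lies 1.2 kcal/mol above that of the acetyl-bearing carbon at oxygen path.

Next I go to the transition states. The charges are IAO charges and the bond orders are of Wiberg's kind, in the IAO basis, at B3LYP-D3(BJ)/def2-SVP. Both have the reacting atoms in a ring of five, and in both the acetyl carbonyl group is s-cis to the reacting C5-C6 double bond. The transition state is early in both paths.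

I take the acetyl-bearing carbon at carbon path now. C8-C5 stands at 28% of its change in bond order at the transition state of the acetyl-bearing carbon at carbon path, and O9-C6 stands at 26% of its change in bond order. The two alkene carbons there show a charge of -0.19 e on C5 and a charge of -0.12 e on C6.

Then the acetyl-bearing carbon at oxygen path. C8-C6 stands at 30% of its change in bond order at the transition state of the acetyl-bearing carbon at oxygen path, and O9-C5 stands at 22% of its change in bond order. Its alkene carbons show a charge of -0.18 e on C6 and a charge of -0.14 e on C5.

What about the atoms of the other partner? The two paths are about the same in the charge on C8 and the charge on O9, all at the transition state.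

And the two products? The reaction energy in electronic energy between the separate, relaxed molecules of the two sides at ωB97M-V/def2-TZVP//B3LYP-D3(BJ)/def2-SVP in the gas phase on the acetyl-bearing carbon at oxygen path, -50.4 kcal/mol, and that on the acetyl-bearing carbon at carbon path, -50.3 kcal/mol, are about the same.

I close with the second pair of barriers: the barrier in electronic energy above the separated molecules at B3LYP-D3(BJ)/def2-SVP in the gas phase on the acetyl-bearing carbon at carbon path, 8.6 kcal/mol, is higher than that on the acetyl-bearing carbon at oxygen path, 6.9 kcal/mol.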